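What sits on the reacting atoms of `[CH:9]#[N+:8][CH2-:1].C=CC[CH:7]=[CH2:3]>>C=CC[C@@H:7]1[CH2:1][N:8]=[CH:9][CH2:3]1`? C9 bears one hydrogen and a triple bond to N8, which carries a formal positive charge. C1 is a methylene end on N8 and carries a formal negative charge. On the other side, C3 is an unsubstituted methylene end, double-bonded to C7, and C7 bears one hydrogen and an allyl group. Which bonds have to change? C9-C3 and C1-C7 form, C3-C7 drops to a single bond, and N8-C9 drops to a double bond. The product holds a five-membered ring with one carbon-nitrogen double bond, and the allyl group keeps its own double bond. As drawn, from left to right, this step is a 1,3-dipolar cycloaddition of a nitrile ylide to an alkene.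

What could be foreseen from the structures alone? The forecaster reasoned that the ylide was a high-energy dipole with a strongly nucleophilic end. From such a partner one would expect a small barrier. The forecaster expected a very exothermic step. Two pi bonds should become two sigma bonds, and the charge separation of the dipole should be discharged.

How high is the barrier, then? The terms have to be fixed at the outset: energies are given in electronic energy at ωB97M-V/def2-TZVP//B3LYP-D3(BJ)/def2-SVP in the gas phase and a barrier is counted from the separated molecules, unless something else is named. The calculation finds a barrier of 8.1 kcal/mol above the separated molecules, in electronic energy at ωB97M-V/def2-TZVP//B3LYP-D3(BJ)/def2-SVP in the gas phase. The blind forecast of 7.5 kcal/mol for the barrier in electronic energy above the separated molecules at ωB97M-V/def2-TZVP//B3LYP-D3(BJ)/def2-SVP in the gas phase turned out 0.6 kcal/mol too low, which counts as a hit.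

But does that number depend on where the count starts? Move the zero and the same saddle point comes with a barrier of 11.2 kcal/mol above the complex of the two partners, in electronic energy at ωB97M-V/def2-TZVP//B3LYP-D3(BJ)/def2-SVP in the gas phase. How far apart do the two zeros lie at the level of the geometries? There, counted from the complex of the two partners the barrier in electronic energy at B3LYP-D3(BJ)/def2-SVP in the gas phase is 4.1 kcal/mol higher than counted from the separated molecules. One caution: in a basis of this size each partner borrows the other's basis functions once the two are close, which lowers the complex and the transition state by a few kcal/mol against the separated molecules (basis-set superposition).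

A sceptic must next ask what the choice of method does to the barrier. What has to be compared is one set of structures under several methods. Here, level after level on the same structures (the saddle point and the minima on both sides, from B3LYP-D3(BJ)/def2-SVP), the barrier in electronic energy above the separated molecules in the gas phase reads 5.3 kcal/mol at B3LYP-D3(BJ)/def2-SVP, 4.0 kcal/mol at B3LYP-D3(BJ)/6-31G(d), 6.8 kcal/mol at M06-2X/6-311+G(d,p), 4.2 kcal/mol at PBE0-D3(BJ)/def2-SVP and 8.1 kcal/mol at ωB97M-V/def2-TZVP. Measured against the geometry's own level, from B3LYP-D3(BJ)/def2-SVP to M06-2X/6-311+G(d,p)//B3LYP-D3(BJ)/def2-SVP the barrier, counted from the separated molecules, rises by 1.5 kcal/mol; both barriers are in electronic energy in the gas phase. A second comparison runs the other way: from B3LYP-D3(BJ)/def2-SVP to PBE0-D3(BJ)/def2-SVP//B3LYP-D3(BJ)/def2-SVP the barrier, counted from the separated molecules, falls by 1.1 kcal/mol; both barriers are in electronic energy in the gas phase. A third remains: from B3LYP-D3(BJ)/def2-SVP to B3LYP-D3(BJ)/6-31G(d)//B3LYP-D3(BJ)/def2-SVP the barrier, counted from the separated molecules, falls by 1.3 kcal/mol; both barriers are in electronic energy in the gas phase.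

What happens once surroundings are added around the molecules? Two continuum models and two media give four answers. The barrier, counted from the separated molecules, rises by 1.1 kcal/mol on the way from the gas phase into a conductor-like polarizable continuum model of toluene, at B3LYP-D3(BJ)/def2-SVP, in electronic energy. The barrier, counted from the separated molecules, moves by 0.7 kcal/mol on the way from the gas phase into the SMD (solvation model based on density) continuum model of toluene, at B3LYP-D3(BJ)/def2-SVP, in electronic energy: the two values count as about the same. The barrier, counted from the separated molecules, rises by 2.0 kcal/mol on the way from the gas phase into a conductor-like polarizable continuum model of acetonitrile, at B3LYP-D3(BJ)/def2-SVP, in electronic energy. The barrier, counted from the separated molecules, rises by 1.4 kcal/mol on the way from the gas phase into the SMD (solvation model based on density) continuum model of acetonitrile, at B3LYP-D3(BJ)/def2-SVP, in electronic energy.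

One question is left: where does the step lead? The geometry's own level gives a -66.3 kcal/mol reaction energy between the minima at the two ends of the path, in electronic energy at B3LYP-D3(BJ)/def2-SVP in the gas phase. The path ends on a -73.1 kcal/mol reaction energy between the minima at the two ends of the path, in electronic energy at ωB97M-V/def2-TZVP//B3LYP-D3(BJ)/def2-SVP in the gas phase. The step carries a -77.1 kcal/mol reaction energy between the separate, relaxed molecules of the two sides, in electronic energy at ωB97M-V/def2-TZVP//B3LYP-D3(BJ)/def2-SVP in the gas phase. The blind forecast of -67.0 kcal/mol for the reaction energy in electronic energy between the separate, relaxed molecules of the two sides at ωB97M-V/def2-TZVP//B3LYP-D3(BJ)/def2-SVP in the gas phase turned out 10.1 kcal/mol too high.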